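`Cl[C:4]1=[CH:6][CH:8]=[CH:1]CC1.CN(C)C(=O)[C:5]#[CH:3]`

The bonds to be made and broken among C1, C3, C4, C5, C6 and C8 are read from the reaction as drawn: `Cl[C:4]1=[CH:6][CH:8]=[CH:1]CC1.CN(C)C(=O)[C:5]#[CH:3]>>CN(C)C(=O)[C:5]1=[CH:3][C@@H:1]2CC[C@@:4]1(Cl)[CH:6]=[CH:8]2`. As drawn, from left to right, this step is a Diels-Alder reaction with an alkyne as the dienophile. Turning an acyl group about its bond to the alkyne carbon can give more than one saddle point, and only one of them is given here, so its barrier is not shown to be the lowest; a check of eight reactions of amide, aldehyde, trifluoromethyl ketone and diester alkynes (b3lyp-d3bj with def2-svp, up to five starts each) found two to four, the two lowest about the same in height on six, close on two. The diene `Cl[C:4]1=[CH:6][CH:8]=[CH:1]CC1` is a six-membered carbon ring with the double bonds C4-C6 and C8-C1, joined by the single bond C6-C8; two methylene groups close the ring between C1 and C4. The ends of the diene are C4, which carries the chlorine atom, and C1, which carries one hydrogen. The alkyne `[CH:3]#[C:5]C(=O)N(C)C` has the triple bond C5-C3: C5 carries the carbonyl carbon of the dimethylamide group, and C3 carries one hydrogen. On the product side, C4-C5 and C1-C3 are new bonds, and no link between two atoms is gone outright. C4-C6 drops to a single bond, C8-C1 drops to a single bond, and C6-C8 rises to a double bond. C5-C3 stands as a double bond in the product `CN(C)C(=O)[C:5]1=[CH:3][C@H:1]2[CH:8]=[CH:6][C@:4]1(Cl)CC2`, a bicyclic molecule with C1 and C4 as its bridgeheads. Three two-carbon bridges link them: C5 and C3, C6 and C8, and the two methylene groups. In this product C4 is bonded to chlorine, C5, C6 and a methylene carbon, and C1 to hydrogen, C3, C8 and the other methylene carbon. Each reaction energy is taken between the separate, relaxed molecules of the two sides; the energies are electronic, in the gas phase; both levels are run on one set of geometries, from B3LYP-D3(BJ)/def2-SVP. For this step the calculation gives a reaction energy of -47.2 kcal/mol at M06-2X/def2-TZVP and of -51.9 kcal/mol at ωB97M-V/def2-TZVP; the shift is -4.7 kcal/mol. Over 393 counted steps of this class, shifts run from -4.7 kcal/mol to -2.4 kcal/mol in eight cases of ten, with a median of -3.6 kcal/mol; this step is among those counted and lies at the lower end of that span. On a further step of the class, take 3.6 kcal/mol off the value at M06-2X/def2-TZVP, and the result estimates that step's reaction energy at ωB97M-V/def2-TZVP, usually to within 1.2 kcal/mol (how far that span reaches from its median); that margin is on the change of level alone. This step by the rule: -47.2 kcal/mol less 3.6 kcal/mol comes to -50.8 kcal/mol; the value computed at ωB97M-V/def2-TZVP is -51.9 kcal/mol, 1.1 kcal/mol away, inside the margin; without the median shift the two values lie 4.7 kcal/mol apart.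

How often such an estimate holds was counted on some computed cases of the class; for further cases it may hold less often.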